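The forecaster thought of a linear dipole adding across a double bond on seeing `c1ccc([C:3]#[N+:5][S-:7])cc1.C[C:8](C)=[CH2:1]>>C[C:8]1(C)[S:7][N:5]=[C:3](c2ccccc2)[CH2:1]1`. The step drawn here, read from left to right, is a 1,3-dipolar cycloaddition of a nitrile sulfide to an alkene. Partner A is `[S-:7][N+:5]#[C:3]c1ccccc1`, which bears C3, N5 and S7, and partner B is `[CH2:1]=[C:8](C)C`, which bears C1 and C8. Reading the drawing: C3 carries the phenyl ring, C1 is the methylene end of the alkene, and C8 carries the two methyl groups. The chain of partner A has a negative charge drawn on S7 and a positive one on N5. Two bonds form, C3-C1 and S7-C8. C1-C8 drops to a single bond, and C3-N5 goes from triple as drawn to double as drawn. The product is a five-membered ring. In that ring, S7 is bonded to N5 and C8, and C1 is bonded to C3 and C8.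

The forecaster reasoned that a bond from sulfur to carbon would be long by nature. It reasoned that S7 would be the polarizable and weakly bound end of the dipole. It expected a short contact at C3-C1 and a long one at S7-C8 at the transition state. The forecaster argued that a high-energy dipole closing to a stabilized ring would give a strongly exothermic step. It inferred that the transition state should come early on the path. The forecaster thought the phenyl group on C3 would raise the barrier and the methylated alkene would lower it.

Now the calculation, starting with the energies. Energies are given in enthalpy at ωB97M-V/def2-TZVP//B3LYP-D3(BJ)/def2-SVP in the gas phase and a barrier is counted from the complex of the two partners, unless something else is named. The path has a single stage. Keeping the structures of the saddle point and of the minima on both sides as B3LYP-D3(BJ)/def2-SVP gave them, the barrier in enthalpy above the complex of the two partners in the gas phase is 12.7 kcal/mol at B3LYP-D3(BJ)/def2-SVP, 15.1 kcal/mol at M06-2X/6-311+G(d,p), 12.0 kcal/mol at PBE0-D3(BJ)/def2-SVP, 17.4 kcal/mol at ωB97X-D/def2-TZVP and 15.8 kcal/mol at ωB97M-V/def2-TZVP. The blind forecast of 12.0 kcal/mol for the barrier in enthalpy above the complex of the two partners at ωB97M-V/def2-TZVP//B3LYP-D3(BJ)/def2-SVP in the gas phase was 3.8 kcal/mol too low.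

At the far end of the path stands the ring, with a reaction energy that comes to -44.4 kcal/mol between the minima at the two ends of the path, in enthalpy at ωB97M-V/def2-TZVP//B3LYP-D3(BJ)/def2-SVP in the gas phase.

Next, the orbitals of the two partners. Partner A has the HOMO of partner A at -5.7 eV at B3LYP-D3(BJ)/def2-SVP and the LUMO of partner A at -1.9 eV at B3LYP-D3(BJ)/def2-SVP. Partner B has the HOMO of partner B at -6.7 eV at B3LYP-D3(BJ)/def2-SVP and the LUMO of partner B at 0.5 eV at B3LYP-D3(BJ)/def2-SVP. Pairing occupied with empty orbitals across the partners, the gap from the HOMO of partner B to the LUMO of partner A at B3LYP-D3(BJ)/def2-SVP, 4.8 eV, is smaller than the gap from the HOMO of partner A to the LUMO of partner B at B3LYP-D3(BJ)/def2-SVP, 6.3 eV. Then the cost of getting into shape for the saddle point. The electronic distortion energy of partner B at B3LYP-D3(BJ)/def2-SVP in the gas phase, 6.4 kcal/mol, is smaller than that of partner A, 14.7 kcal/mol. Set beside those, the contact between the partners is worth an electronic interaction energy of -14.9 kcal/mol between the two distorted partners at the transition state at B3LYP-D3(BJ)/def2-SVP in the gas phase.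

Now the geometry of the saddle point, bond by bond, beginning on the carbon side. The optimised structure has C3-C1 at 2.23 Å at the transition state. The forecast of 2.20 Å for C3-C1 was 0.03 Å too short, which counts as a hit. On the sulfur side the calculation has S7-C8 at 2.86 Å. The forecast of 2.60 Å for S7-C8 was 0.26 Å too short. For scale, the closed ring has C3-C1 at 1.52 Å at the product end of the path and S7-C8 at 1.88 Å.

That leaves the electrons. Charges are IAO charges and bond orders are Wiberg bond orders in the IAO basis, at B3LYP-D3(BJ)/def2-SVP. Across the new ring bonds, the saddle point holds a bond order of 0.29 for C3-C1 at the transition state and a bond order of 0.21 for S7-C8. The old multiple bonds stand at a bond order of 2.12 for C3-N5 and a bond order of 1.62 for C1-C8. Between the partners, partner A has taken up 0.03 e of charge at the transition state, and partner B has given up 0.03 e of charge at the transition state. S7 starts with a charge of -0.10 e on S7 at the reactant end of the path and reaches a charge of -0.01 e on S7 at the transition state. C1 starts with a charge of -0.34 e on C1 at the reactant end of the path and reaches a charge of -0.33 e on C1 at the transition state.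

How far along is the step at the saddle point? Bond by bond, C3-C1 has covered 29% of the way to its product bond order, and S7-C8 has covered 22% of the way to its product bond order. The two forming bonds have made 26% of their change in bond order on average. The blind forecast that the transition state would be early holds: this is an early transition state.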